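`N[CH:3](O)[NH:5][CH:8](O)O`

Before any energy is quoted, it has to be clear what the step does. H8-H3 forms, C8-H8 breaks and C3-H3 breaks. That is read directly from the labelled reaction `N[CH:3](O)[NH:5][CH:8](O)O>>N/[C:3](O)=[NH+:5]/[C-:8](O)O.[H][H]`. The reactant `N[CH:3](O)[NH:5][CH:8](O)O` carries H3 on C3 and H8 on C8, and N5 links these two carbon atoms. The two hydrogen atoms leave as `[H][H]`. What remains is `N/[C:3](O)=[NH+:5]/[C-:8](O)O`, drawn with a formal positive charge on N5 and a formal negative charge on C8, and C3-N5 rises to a double bond. At the saddle point the reacting atoms C3, N5, C8, H8 and H3 form a ring of five atoms.

How high is the barrier of such a step? A number answers that only once its convention is fixed: barriers are counted from the minimum at the reactant end of the path; unless something else is named they are given in electronic energy, in the gas phase, at B3LYP-D3(BJ)/def2-SVP. On that footing the calculation gives a barrier of 70.5 kcal/mol in electronic energy above the minimum at the reactant end of the path at B3LYP-D3(BJ)/def2-SVP in the gas phase. And where does the path end? The calculation gives a 61.0 kcal/mol reaction energy in electronic energy between the minima at the two ends of the path at B3LYP-D3(BJ)/def2-SVP in the gas phase.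

How much of this barrier belongs to the dispersion term? Taking that term away, the calculation gives a barrier of 72.3 kcal/mol in electronic energy above the minimum at the reactant end of the path at B3LYP/def2-SVP//B3LYP-D3(BJ)/def2-SVP in the gas phase. As for the term itself, at B3LYP-D3(BJ)/def2-SVP, in electronic energy, the D3(BJ) dispersion term lowers the barrier, counted from the minimum at the reactant end of the path, by 1.8 kcal/mol.

What happens to the number when the level is changed altogether? The sceptic asks this of each remaining level in turn. For the next level the calculation gives a barrier of 82.2 kcal/mol in electronic energy above the minimum at the reactant end of the path at M06-2X/def2-TZVP//B3LYP-D3(BJ)/def2-SVP in the gas phase. Set against the starting value, in electronic energy in the gas phase, the change from B3LYP-D3(BJ)/def2-SVP to M06-2X/def2-TZVP//B3LYP-D3(BJ)/def2-SVP raises the barrier, counted from the minimum at the reactant end of the path, by 11.7 kcal/mol. The end of the path is asked about again, and the calculation gives a 66.1 kcal/mol reaction energy in electronic energy between the minima at the two ends of the path at M06-2X/def2-TZVP//B3LYP-D3(BJ)/def2-SVP in the gas phase.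

One level is left, and the same two questions are put to it. For the climb the calculation gives a barrier of 80.7 kcal/mol in electronic energy above the minimum at the reactant end of the path at ωB97M-V/def2-TZVP//B3LYP-D3(BJ)/def2-SVP in the gas phase. For the two ends of the path it gives a 65.8 kcal/mol reaction energy in electronic energy between the minima at the two ends of the path at ωB97M-V/def2-TZVP//B3LYP-D3(BJ)/def2-SVP in the gas phase. Against the level of the geometry, in electronic energy in the gas phase, the change from B3LYP-D3(BJ)/def2-SVP to ωB97M-V/def2-TZVP//B3LYP-D3(BJ)/def2-SVP raises the barrier, counted from the minimum at the reactant end of the path, by 10.2 kcal/mol.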